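We begin with the frontier orbitals of the two molecules on the board, and partner A is `[CH2-:1][N+:4]#[C:9]c1ccc(Br)cc1`, which bears C1, N4 and C9, and partner B is `CC[C:2](=[O:6])C(F)(F)F`, which bears C2 and O6. Partner A brings the HOMO of partner A at -5.6 eV at B3LYP-D3(BJ)/def2-SVP and the LUMO of partner A at -1.8 eV at B3LYP-D3(BJ)/def2-SVP. Partner B brings the HOMO of partner B at -7.8 eV at B3LYP-D3(BJ)/def2-SVP and the LUMO of partner B at -1.6 eV at B3LYP-D3(BJ)/def2-SVP. Which filled orbital sits closer to which empty one? The gap from the HOMO of partner A to the LUMO of partner B at B3LYP-D3(BJ)/def2-SVP, 4.0 eV, is smaller than the gap from the HOMO of partner B to the LUMO of partner A at B3LYP-D3(BJ)/def2-SVP, 6.0 eV.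

Now let us write out the whole change: `Brc1ccc([C:9]#[N+:4][CH2-:1])cc1.CC[C:2](C(F)(F)F)=[O:6]>>CC[C@@:2]1(C(F)(F)F)[C:9](c2ccc(Br)cc2)=[N:4][CH2:1][O:6]1`. As drawn, from left to right, this step is a 1,3-dipolar cycloaddition of a nitrile ylide to a carbonyl group.

We read the drawing atom by atom. In partner A, C9 carries a para-bromophenyl ring and is triply bonded to N4, which bears a formal positive charge, while C1 is a methylene end with a formal negative charge. In partner B, C2 is the carbonyl carbon, doubly bonded to O6, and it carries an ethyl group and a trifluoromethyl group. Two new bonds have to form, C9-C2 and C1-O6, and C2-O6 drops to a single bond, while N4-C9 drops to a double bond. The product carries a five-membered ring. What do we want to know? How long are the two new bonds at the transition state, which of them has come further, and where between the two ends of the path does the saddle point lie?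

We locate a saddle point with a single imaginary frequency of 198i cm-1, and the path has a single stage. The optimised structure has C9-C2 at 2.17 Å and C1-O6 at 2.37 Å at the transition state. The finished ring has C9-C2 measuring 1.55 Å at the product end of the path and C1-O6 measuring 1.42 Å.

The bond orders are of Wiberg's kind, in the IAO basis and the charges are IAO charges, at B3LYP-D3(BJ)/def2-SVP. At the saddle point we read a bond order of 0.35 for C9-C2 at the transition state and a bond order of 0.16 for C1-O6. C9-C2 has made 30% of its change in bond order, and C1-O6 has made 14% of its change in bond order. C9-C2 is further along than C1-O6 at the transition state, with a synchronicity of 0.65 at the transition state. What of the bonds that the two molecules bring with them? The same structure shows a bond order of 1.59 for C2-O6 at the transition state and a bond order of 1.61 for C1-N4. Taking stock of the position on the path, the two forming bonds have made 22% of their change in bond order on average, and the saddle point is early.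

Which way has charge moved by this point? Partner A has given up 0.30 e of charge at the transition state, and partner B has taken up 0.30 e of charge at the transition state.

Now for the energies. The setting, unless another is named: free energy (low modes after Grimme, 1 atm), ωB97M-V/def2-TZVP//B3LYP-D3(BJ)/def2-SVP, the gas phase, with a barrier measured from the separated molecules. How high is the climb? The calculation gives a barrier of 10.7 kcal/mol in free energy (low modes after Grimme, 1 atm) above the separated molecules at ωB97M-V/def2-TZVP//B3LYP-D3(BJ)/def2-SVP in the gas phase. And where does the step end? The computed end point is a reaction energy of -43.3 kcal/mol in free energy (low modes after Grimme, 1 atm) between the separate, relaxed molecules of the two sides at ωB97M-V/def2-TZVP//B3LYP-D3(BJ)/def2-SVP in the gas phase.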